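The bonds that have to be made and altered carry their atom labels in the reaction as drawn, `Fc1ccc([N:4]=[N+:2]=[N-:8])cc1.C[C:5]#[C:7]Br>>C[c:5]1[n:8][n:2][n:4](-c2ccc(F)cc2)[c:7]1Br`. The step drawn here, read from left to right, is a 1,3-dipolar cycloaddition of an azide to an alkyne. The azide `Fc1ccc([N:4]=[N+:2]=[N-:8])cc1` is a chain of three nitrogen atoms on a benzene ring: N4 bears the ring, N2 stands in the middle of the chain with a formal positive charge, and N8 is the terminal nitrogen with a formal negative charge. A fluorine atom stands on the benzene ring para to N4. The alkyne `C[C:5]#[C:7]Br` has a triple bond between C5 and C7; C5 bears a methyl group and C7 bears a bromine atom. Two bonds form: N4-C7 joins the nitrogen that bears the aryl group to the carbon that bears bromine, and N8-C5 joins the terminal nitrogen to the carbon that bears methyl. No bond breaks outright. N4-N2 and N2-N8, each drawn as a double bond in the azide, and C7-C5, drawn as a triple bond in the alkyne, remain links between the same atoms, and in each of the three the bond order goes down. At the saddle point the reacting atoms N4, N2, N8, C5 and C7 form a ring of five atoms. The product `C[c:5]1[n:8][n:2][n:4](-c2ccc(F)cc2)[c:7]1Br` is a triazole, with a new five-membered ring of three nitrogen atoms and two carbon atoms. In it N4 bears the fluorophenyl group, C5 the methyl group and C7 the bromine atom, while N2 and N8 bear no substituent. The drawn product carries no formal charges. Counted from the separated molecules: electronic energies, gas phase, geometries from B3LYP-D3(BJ)/def2-SVP throughout. From B3LYP/def2-SVP to B3LYP-D3(BJ)/def2-SVP this step's barrier goes from 22.6 kcal/mol to 15.3 kcal/mol: by -7.3 kcal/mol. Among the 125 steps of its class computed alike the median move is -6.6 kcal/mol; between -8.0 kcal/mol and -5.2 kcal/mol lie eight of ten: this step lies inside that span. In eight of ten or more of these steps the class's median, added to the barrier at B3LYP/def2-SVP, gave the barrier at B3LYP-D3(BJ)/def2-SVP to within 1.4 kcal/mol: on a next step of the class computed alike allow for that much. For this step too the sum came within the allowance: 16.0 kcal/mol, 0.7 kcal/mol from its barrier at B3LYP-D3(BJ)/def2-SVP.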